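`CC(C)[BH-:9](C(C)C)[N+:2](C)=[CH2:5]`

Boron B9 carries two isopropyl groups and the hydrogen H9, and it is bonded to nitrogen N2, which also carries a methyl group and a double bond to the methylene end C5: `CC(C)[BH-:9](C(C)C)[N+:2](C)=[CH2:5]>>CC(C)[B:9](C(C)C)[N:2](C)[CH3:5]`. As drawn, from left to right, this step is a hydride shift from boron to carbon in the Lewis adduct of a borane and an imine. The step starts from the Lewis adduct of the borane and the imine, and the B-N bond stays; the saddle point and the path are computed here for that adduct alone, in the gas phase. The reactant is a single molecule, neutral overall, with a formal minus charge on B9 and a formal plus charge on N2. B9 has four neighbours in this molecule, and C5 has two hydrogens and N2. At the reacting hydrogen, B9-H9 breaks and H9-C5 forms, and H9 passes from boron to carbon, between two atoms that are both bonded to N2. C5-N2 drops to a single bond. With H9 on it, C5 is a methyl group in the product. The product carries no formal charges: B9 has three neighbours, the two isopropyl groups and N2, and N2 now bears two methyl groups, making the product a neutral diisopropylboron compound with a dimethylamino group on boron. As its zero a barrier has the reactant at its lowest located minimum; the geometries are those optimised in the gas phase, and a solvent model enters by single-point energies on them; barriers are told in electronic energy, at B3LYP-D3(BJ)/def2-SVP. The barrier of this step is 28.8 kcal/mol in the gas phase, 30.3 kcal/mol in a conductor-like polarizable continuum model of toluene, and the shift is +1.5 kcal/mol. Across the 108 steps counted in this class, eight of ten shifts lie from +1.0 kcal/mol to +1.8 kcal/mol, around a median of +1.4 kcal/mol; this step, itself counted, lies within that span. With a further step of the class in view, add 1.4 kcal/mol to its barrier in the gas phase to estimate the one in the conductor-like model of toluene; the margin that goes with the estimate is 0.4 kcal/mol, the span's greatest distance from the median; such a margin leaves the continuum model's own error aside. With this step's own numbers the rule reads 28.8 kcal/mol plus 1.4 kcal/mol, or 30.2 kcal/mol; the calculation in the conductor-like model of toluene gives 30.3 kcal/mol; the gap, 0.1 kcal/mol, lies inside the margin; the barrier in the gas phase, left as it is, lies 1.5 kcal/mol from the value computed in the conductor-like model of toluene.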